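`CC(C)C/[CH:4]=[CH:5]/[CH2:2][SiH:9](C)C`

Both reactions share one frame: a dimethylsilyl group sits on the methylene carbon C2, and C2 is joined to C5, which carries a double bond to C4. In both, the silicon atom Si9 moves along this chain of three carbons from one end to the other. The isobutyl member is drawn as `CC(C)C/[CH:4]=[CH:5]/[CH2:2][SiH:9](C)C>>CC(C)C[C@H:4]([CH:5]=[CH2:2])[SiH:9](C)C`, and the propanoyl member as `CCC(=O)/[CH:4]=[CH:5]/[CH2:2][SiH:9](C)C>>CCC(=O)[C@@H:4]([CH:5]=[CH2:2])[SiH:9](C)C`. In each, Si9-C4 forms and Si9-C2 breaks, while C2-C5 rises to a double bond and C5-C4 drops to a single bond.

What differs between them? Only the group on C4: isobutyl, attached through a methylene carbon, or propanoyl, attached through a carbonyl carbon. C4 is itself an atom that gains a bond, so the change sits directly on a reacting atom. Does the barrier respond to it, and by how much? Do the bonds to silicon respond as well?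

The barrier comes first. For the energies in this text, barriers are counted from the reactant at its lowest located minimum; unless something else is named they are given in electronic energy, in the gas phase, at ωB97M-V/def2-TZVP//B3LYP-D3(BJ)/def2-SVP. The calculation finds that going from the isobutyl member to the propanoyl member lowers the barrier in electronic energy above the reactant at its lowest located minimum at ωB97M-V/def2-TZVP//B3LYP-D3(BJ)/def2-SVP in the gas phase by 6.5 kcal/mol, from 48.9 kcal/mol to 42.4 kcal/mol.

Now the transition states, where bond orders are Wiberg bond orders in the IAO basis, at B3LYP-D3(BJ)/def2-SVP. The group stands on C4. The bond to ask about is therefore the new one at that carbon, together with the mean of the two bonds to silicon. How far have they come? The two members are about the same in the mean share of their change in bond order that the two forming and breaking bonds have made and the share of its change in bond order that Si9-C4 has made, all at the transition state.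

The next bond to ask about is Si9-C2, at the other end of the chain. How far has it gone? Si9-C2 stands at 75% of its change in bond order at the transition state of the isobutyl member, and Si9-C2 stands at 80% of its change in bond order at the transition state of the propanoyl member.

Which of the two bonds to silicon has moved further within each member? Si9-C2 is further along than Si9-C4 at the transition state of the isobutyl member, and Si9-C2 is further along than Si9-C4 at the transition state of the propanoyl member.

How evenly do the bonds change? The synchronicity at the transition state of the isobutyl member, 0.55, is larger than that at the transition state of the propanoyl member, 0.45.

Where on the path does the saddle point lie? The transition state is central in both members.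

Where does the step end? The reaction energy in electronic energy between the separate, relaxed molecules of the two sides at ωB97M-V/def2-TZVP//B3LYP-D3(BJ)/def2-SVP in the gas phase for the propanoyl member, 1.4 kcal/mol, is lower than that for the isobutyl member, 2.6 kcal/mol.

The barrier has a second reading, at the level of the geometries. The barrier in electronic energy above the reactant at its lowest located minimum at B3LYP-D3(BJ)/def2-SVP in the gas phase for the propanoyl member, 43.0 kcal/mol, is lower than that for the isobutyl member, 51.3 kcal/mol.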